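Notes for later, structures only at this stage. On the chloroketene `O=[C:5]=[CH:8]Cl`, C8 carries one chlorine and one hydrogen. C5 carries no hydrogen and no substituent: it stands between an unlabelled oxygen and C8, with a double bond to each. The partner is the fluorinated benzaldehyde `Fc1ccc([CH:2]=[O:3])cc1`. C2 is its aldehyde carbon, with one hydrogen and the benzene ring on it and a double bond to O3. The fluorine is on the ring carbon para to the one that holds C2, so it is not on a reacting atom or next to one. O3 carries nothing else.

Keep the two oxygens apart when reading the product. O3 is the aldehyde oxygen. The other oxygen, the one on C5, has no label.

In this step C8-C2 forms, C5-O3 forms, C8-C5 drops to a single bond, and C2-O3 drops to a single bond.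

The product is `O=[C:5]1[C@@H:8](Cl)[C@H:2](c2ccc(F)cc2)[O:3]1`. It holds a four-membered ring of three carbons and one oxygen, and it is a cyclic ester. Going round the ring: O3, C5, C8, C2, and back to O3. C5 is now the ester carbonyl carbon, and the unlabelled oxygen stays on it as the carbonyl oxygen, outside the ring. O3 is the ring oxygen of the ester. C8 keeps its chlorine and its hydrogen, and C2 keeps its hydrogen and the benzene ring, so the chlorine and the aryl group end up on neighbouring ring carbons. Both C8 and C2 are drawn as stereocentres. The fluorine stays para on the benzene ring.

This reaction's class has a card, which rests on 40 reactions of our own computing; each is, as drawn, a [2+2] cycloaddition of a ketene with a carbonyl compound to a beta-lactone, and has a path that joins its two ends; all of them pair a monosubstituted ketene with an aromatic aldehyde. Energies are electronic energies at ωB97M-V/def2-TZVP//B3LYP-D3(BJ)/def2-SVP in the gas phase; a barrier counts from the separated molecules. Eight of ten barriers of the card lie between 12.4 kcal/mol and 24.0 kcal/mol; the median is 19.0 kcal/mol. Tried on its own members, each left out in turn, the median of the others misses the calculated barrier by 3.7 kcal/mol on the mean; 30% of these estimates lie within two kcal/mol. The card's estimate for this reaction, made without it, comes to 19.1 kcal/mol. The calculation gives a barrier of 15.3 kcal/mol. Among the card's barriers this one lies inside the span that holds eight of ten. At 3.8 kcal/mol too high, the estimate's miss is about as large as the card's mean error of 3.7 kcal/mol. At the saddle point, for C8-C2 eight of ten of the card's reactions have 2.45 Å to 2.60 Å, the card estimates 2.54 Å, and the calculation gives 2.57 Å; for C5-O3 eight of ten of the card's reactions have 1.62 Å to 1.78 Å, the card estimates 1.70 Å, and the calculation gives 1.62 Å. The saddle point is early, judged by how far the bond changes have come.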